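`CCOC(=O)C[C:1]#[CH:8].C[S:9][OH:2]`

C1 carries a methylene group, and that methylene is bonded to the carbonyl carbon of the ethyl ester. C8, at the other end of the triple bond, is the terminal carbon and carries its own hydrogen. In the partner, S9 carries a methyl group and O2, and O2 carries H2. The reaction as drawn is `CCOC(=O)C[C:1]#[CH:8].C[S:9][OH:2]>>CCOC(=O)C/[CH:1]=[CH:8]/[S@:9](C)=[O:2]`. As drawn, from left to right, this step is a syn addition of a sulfenic acid to an alkyne over five centres, giving the vinyl sulfoxide. C1-H2 and C8-S9 form, and O2-H2 breaks. O2 stays on S9 in the drawn product, where the sulfur is bonded to the methyl group, O2 and C8. The ester group and its methylene lie outside the bonds that change.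

The forecaster pictured C1, C8, S9, O2 and H2 as one cyclic array. The forecaster assumed that no intermediate would appear, so the path should run in one stage. The forecaster reasoned that the lone pair on S9 would be the driving nucleophile. It expected C8-S9 to begin forming first, with the transfer of H2 from O2 to C1 lagging. The forecaster concluded that the transition state would be central. The forecaster reasoned that the nucleophilic sulfur would help the climb and that the need to bend the alkyne would hinder it.

From here on the calculation speaks. The level is B3LYP-D3(BJ)/def2-SVP in the gas phase and the energies are given in electronic energy, unless something else is named; a barrier is counted from the complex of the two partners. By bond order is meant the Wiberg bond order in the IAO basis, by charge the IAO charge.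

How many stages does the path have? The blind forecast that the path would run in one stage holds: the path has a single stage.

Start with H2 and S9: in the calculation, at 3% of the stretch of the path in which the bonds change the electronic energy at B3LYP-D3(BJ)/def2-SVP in the gas phase is 9.7 kcal/mol above the complex of the two partners, with C1-H2 at 1.97 Å (bond order 0.06), C8-S9 at 2.75 Å (0.08), O2-H2 at 0.99 Å (0.80).

Where does the transition state lie? The transition state lies at 45% of the stretch of the path in which the bonds change. The blind forecast that the transition state would be central holds: the three forming and breaking bonds have made 41% of their change in bond order at the transition state, on average: by that measure (under 40% early, over 60% late) it is central; where it lies on the way, in per cent of the stretch, is another measure.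

How high is the transition state? The calculation gives a barrier in electronic energy above the complex of the two partners at ωB97M-V/def2-TZVP//B3LYP-D3(BJ)/def2-SVP in the gas phase that comes to 22.9 kcal/mol. Beside it stands a barrier in electronic energy above the complex of the two partners at B3LYP-D3(BJ)/def2-SVP in the gas phase that comes to 20.3 kcal/mol. The blind forecast of 17.0 kcal/mol for the barrier in electronic energy above the complex of the two partners at B3LYP-D3(BJ)/def2-SVP in the gas phase lies 3.3 kcal/mol under the calculated value.

Do the two bonds to H2 change as a pair? Along the path O2-H2 and C1-H2 change together. On the timing at sulfur, the blind forecast that C8-S9 would change before O2-H2 along the path stays open: the calculation does not settle it.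

Look again at H2, S9 and O2: at 98% of the stretch of the path in which the bonds change the electronic energy at B3LYP-D3(BJ)/def2-SVP in the gas phase is 6.0 kcal/mol below the complex of the two partners, with C1-H2 at 1.10 Å (bond order 0.86), C8-S9 at 1.88 Å (0.82), O2-H2 at 1.87 Å (0.06). The point at 98% of that stretch is not the path's end: its energy stands 8.2 kcal/mol above the minimum at the product end of the path. The whole step has a reaction energy of -14.2 kcal/mol in electronic energy between the minima at the two ends of the path at B3LYP-D3(BJ)/def2-SVP in the gas phase. The def2-SVP basis is too small for the bonds of oxidised sulfur. On the same geometries the more reliable ωB97M-V/def2-TZVP gives this step a reaction energy of -23.1 kcal/mol.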